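`CO[C:5]1=[C:1](OC)[C@@H:7](COC(C)=O)[C:6]1=O`

The bonds to make and break run through C5, C1, C7 and C6 in this reaction: `CO[C:5]1=[C:1](OC)[C@@H:7](COC(C)=O)[C:6]1=O>>CO[C:5](/[C:1](OC)=[CH:7]\COC(C)=O)=[C:6]=O`. As drawn, from left to right, this step is an electrocyclic ring opening of a cyclobutenone to a vinylketene. The reactant is a four-membered ring ketone with one double bond in the ring. C6 carries the ketone oxygen and is bonded to C5 and to C7, C5 is double-bonded to C1, and C1 is bonded to C7. C5 and C1 each carry a methoxy group. C7 carries one hydrogen and a methylene that bears an acetate ester, and it is a stereocentre as drawn. The product is an open chain. C6-C7 breaks, and no new link between two atoms appears on the product side. C5-C1 drops to a single bond. C1-C7 rises to a double bond, and C6-C5 rises to a double bond. C6 now has double bonds to C5 and to its oxygen, which makes up the ketene unit. C1 and C7 are the two carbons of the vinyl part, attached to the ketene unit at C5. The stereocentre at C7 is gone, and C7 is now an alkene carbon. By reaction energy is meant the difference between the reactant and the product, each at its lowest located minimum; the energies are electronic, in the gas phase; the geometries come from B3LYP-D3(BJ)/def2-SVP and stay the same at both levels. This step's reaction energy is 13.5 kcal/mol at M06-2X/def2-TZVP and 15.6 kcal/mol at ωB97M-V/def2-TZVP: a shift of +2.1 kcal/mol. In this class, with 919 steps counted, the shift has a median of +2.5 kcal/mol, eight of ten from +2.0 kcal/mol to +3.1 kcal/mol; among those counted, this step lies inside that span. With a further step of this class in hand, its reaction energy at M06-2X/def2-TZVP plus 2.5 kcal/mol stands for the one at ωB97M-V/def2-TZVP; 0.6 kcal/mol is the margin, as far as that span reaches from the median; what the margin covers is the shift's spread among the counted steps, not the error of either level. On this step: 13.5 kcal/mol plus 2.5 kcal/mol gives 16.0 kcal/mol; the calculation at ωB97M-V/def2-TZVP has 15.6 kcal/mol; the two values lie 0.4 kcal/mol apart, inside the margin.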